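On the left of `C[Si](C)(C)/[CH:9]=[CH:2]/[CH2:6][O:7][CH:1]=[CH2:5]>>C[Si](C)(C)[C@@H:9]([CH2:5][CH:1]=[O:7])[CH:2]=[CH2:6]`, a trimethylsilyl group sits on C9, and C9 is doubly bonded to C2. C2 bears the methylene carbon C6, and C6 bears the ether oxygen O7. On the other side of O7 stands a vinyl group: C1 is joined to O7 and doubly bonded to the methylene end C5. Across the double bond between C9 and C2, the silyl group and C6 are drawn trans. C9, C2 and C1 each carry one hydrogen, and the silyl group is the one substituent on the chain.

As drawn, from left to right, this step is a Claisen-type [3,3]-sigmatropic rearrangement of an allyl vinyl or allyl aryl ether, sulfide or amine.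

Which atoms take part? The six reacting atoms make up the open chain C9, C2, C6, O7, C1, C5, with C9 and C5 as its two ends. The silicon stays bonded to C9 on both sides of the arrow.

Which bonds change between these atoms? C5-C9 forms and joins the two ends of the chain. O7-C6 breaks, and the ether link is lost. On the oxygen side, C1-O7 rises to a double bond and C5-C1 drops to a single bond. On the silyl side, C6-C2 rises to a double bond and C2-C9 drops to a single bond.

What is new in the product? C1 and O7 now form an aldehyde group, and C2 and C6 form a vinyl group. C9 is a stereocentre, drawn with one configuration, and bears the silyl group, one hydrogen, that vinyl group and the methylene carbon C5.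

What shape do the reacting atoms take at the saddle point? There they form a ring of six atoms, a chair.

Barriers from the reactant at its lowest located minimum, in electronic energy, in the gas phase, on geometries optimised at B3LYP-D3(BJ)/def2-SVP. Between M06-2X/def2-TZVP and ωB97M-V/def2-TZVP this step's barrier moves by -1.1 kcal/mol: from 33.8 kcal/mol to 32.7 kcal/mol. For that change the class's median is -1.1 kcal/mol over 2,091 steps computed alike; eight of ten lie between -1.6 kcal/mol and -0.2 kcal/mol; this step lies inside that span. For a next step of this class computed alike: add the class's median to the barrier at M06-2X/def2-TZVP and allow for 0.9 kcal/mol: so near the sum came to the barrier at ωB97M-V/def2-TZVP in eight of ten or more of these steps. On this step itself 33.8 kcal/mol with the median added gives 32.7 kcal/mol, 0.0 kcal/mol from the 32.7 kcal/mol at ωB97M-V/def2-TZVP: within that allowance.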